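`COC(=O)C[C:4]1=[CH:6][CH2:7][C:9](=O)[O:1][C@H:3]1C`

Both reactions start from a six-membered lactone carrying a methyl group beside the ring oxygen, and in both the ring gives up carbon dioxide and opens to a diene. C7-C9 and C3-O1 break in the same step; C4-C3 and C7-C6 rise to double bonds, O1-C9 rises to a double bond in the carbon dioxide, and C6-C4 drops to a single bond. One thing differs: the group on C4, a (methoxycarbonyl)methyl group in `COC(=O)C[C:4]1=[CH:6][CH2:7][C:9](=O)[O:1][C@H:3]1C` and a trifluoroacetyl group in `C[C@H:3]1[O:1][C:9](=O)[CH2:7][CH:6]=[C:4]1C(=O)C(F)(F)F`. C4 keeps its three neighbours throughout, but it stands in the reacting chain, bonded to C6 and to C3, the carbon whose bond to O1 breaks. What does exchanging this group do to the barrier, and what happens at the transition state?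

Throughout, energies are given in electronic energy at ωB97M-V/def2-TZVP//B3LYP-D3(BJ)/def2-SVP in the gas phase, unless something else is named, and a barrier is counted from the reactant at its lowest located minimum. In the calculation, from the trifluoroacetyl member to the (methoxycarbonyl)methyl member the barrier in electronic energy above the reactant at its lowest located minimum at ωB97M-V/def2-TZVP//B3LYP-D3(BJ)/def2-SVP in the gas phase goes down by 2.7 kcal/mol, from 43.7 kcal/mol to 41.0 kcal/mol. Next to this stands a second comparison of the two barriers: the barrier in electronic energy above the reactant at its lowest located minimum at B3LYP-D3(BJ)/def2-SVP in the gas phase for the trifluoroacetyl member, 38.1 kcal/mol, is higher than that for the (methoxycarbonyl)methyl member, 34.7 kcal/mol.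

For the transition states, charges are IAO charges and bond orders are Wiberg bond orders in the IAO basis, at B3LYP-D3(BJ)/def2-SVP. C4 is bonded to C3. The bond to ask about next is C3-O1: how far has it come beside C7-C9? At the transition state of the trifluoroacetyl member, C3-O1 is further along than C7-C9, and at the transition state of the (methoxycarbonyl)methyl member, C3-O1 is further along than C7-C9. The transition state is central in both members, and the two members are about the same in the mean share of their change in bond order that the two breaking bonds have made and the charge on C7, all at the transition state. How evenly do the two breaking bonds change? Here the computed structures differ: the synchronicity at the transition state of the trifluoroacetyl member, 0.81, is larger than that at the transition state of the (methoxycarbonyl)methyl member, 0.64.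

Where does the step end, at the diene and carbon dioxide? For the two sides, the reaction energy in electronic energy between the separate, relaxed molecules of the two sides at ωB97M-V/def2-TZVP//B3LYP-D3(BJ)/def2-SVP in the gas phase for the (methoxycarbonyl)methyl member, 3.6 kcal/mol, is lower than that for the trifluoroacetyl member, 8.0 kcal/mol.

Back at the transition state, the charges on the reacting atoms remain. On C3, the atom bonded to the group's carbon, the charge on C3 at the transition state of the (methoxycarbonyl)methyl member, 0.06 e, is more negative than that at the transition state of the trifluoroacetyl member, 0.11 e. On the carbon that departs with O1, the charge on C9 at the transition state of the (methoxycarbonyl)methyl member, 0.53 e, is more negative than that at the transition state of the trifluoroacetyl member, 0.56 e. The oxygen departing from C3 shows the third contrast: the charge on O1 at the transition state of the trifluoroacetyl member, -0.42 e, is more positive than that at the transition state of the (methoxycarbonyl)methyl member, -0.47 e. Does the charge on O1 go along with the barrier in this pair?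

In this pair the lower barrier in electronic energy above the reactant at its lowest located minimum at ωB97M-V/def2-TZVP//B3LYP-D3(BJ)/def2-SVP in the gas phase goes with the more negative charge on O1 at the transition state.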